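Two reactions are set side by side here, and as drawn they differ in one group only. The ethyl case is `CC[N:2]=[N+:3]=[N-:8].c1cc([C:5]#[CH:6])co1>>CC[n:2]1[n:3][n:8][cH:6][c:5]1-c1ccoc1`, and the methylsulfonyl case is `CS(=O)(=O)[N:2]=[N+:3]=[N-:8].c1cc([C:5]#[CH:6])co1>>CS(=O)(=O)[n:2]1[n:3][n:8][cH:6][c:5]1-c1ccoc1`. The alkyne partner in both is `[CH:6]#[C:5]c1ccoc1`, with C5 carrying the furan ring and C6 standing at the end of the triple bond. The varied group sits on N2, bound through carbon in one member and through sulfur in the other. N2 is itself a reacting atom. Two bonds form, N2-C5 and N8-C6, and N3, the central nitrogen of the azide, forms neither of them.

From these structures one would expect the group on N2 to be felt in full at the transition state. The forecaster reasoned that the ethyl group would do nothing for the electrophilic side of the azide. It reasoned that the methylsulfonyl group would pull electron density out of the azide. N2 and N8 should then become more electrophilic. The furyl alkyne was thought to be electron-rich. That pairing should give a smaller orbital gap. The forecaster concluded that the methylsulfonyl member would have the clearly lower barrier. The forecaster judged the size of that gap too.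

Unless something else is named, an energy here is an electronic energy at ωB97M-V/def2-TZVP on geometries from B3LYP-D3(BJ)/def2-SVP in the gas phase and a barrier is counted from the separated molecules. The blind forecast that the methylsulfonyl member would have the lower barrier does not hold: the barrier in electronic energy above the separated molecules at ωB97M-V/def2-TZVP//B3LYP-D3(BJ)/def2-SVP in the gas phase for the ethyl member, 19.1 kcal/mol, is lower than that for the methylsulfonyl member, 20.8 kcal/mol. As for the size of the gap, the blind forecast of 4.0 kcal/mol for the gap by which the methylsulfonyl member would lie below the other, both barriers taken in electronic energy above the separated molecules at ωB97M-V/def2-TZVP//B3LYP-D3(BJ)/def2-SVP in the gas phase, came out 5.7 kcal/mol too large. In the calculation, the barrier in electronic energy above the separated molecules at ωB97M-V/def2-TZVP//B3LYP-D3(BJ)/def2-SVP in the gas phase of the ethyl member lies 1.7 kcal/mol below that of the methylsulfonyl member. Beside this stands a second pair of barriers: the barrier in electronic energy above the separated molecules at B3LYP-D3(BJ)/def2-SVP in the gas phase for the methylsulfonyl member, 13.0 kcal/mol, and that for the ethyl member, 13.6 kcal/mol, are about the same.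

Now the transition states. The varied group stands on N2. The bond to ask about next is N2-C5, the new bond at that atom. N2-C5 at the transition state of the ethyl member, 2.23 Å, is shorter than that bond at the transition state of the methylsulfonyl member, 2.32 Å. At the other end of the azide stands N8-C6, and there N8-C6 at the transition state of the methylsulfonyl member, 2.04 Å, is shorter than that bond at the transition state of the ethyl member, 2.13 Å. Within the ethyl member, N2-C5 at the transition state of the ethyl member, 2.23 Å, is longer than N8-C6, 2.13 Å. Within the methylsulfonyl member, N8-C6 at the transition state of the methylsulfonyl member, 2.04 Å, is shorter than N2-C5, 2.32 Å.

For how far each bond has come, the bond orders are of Wiberg's kind, in the IAO basis, at B3LYP-D3(BJ)/def2-SVP. At the transition state of the ethyl member, N8-C6 and N2-C5 are about equally far along. Across the pair, the two members are about the same in the share of its change in bond order that N2-C5 has made and the share of its change in bond order that N8-C6 has made, all at the transition state. Along the path, the transition state is early in both members. At the product end of the step, the reaction energy in electronic energy between the separate, relaxed molecules of the two sides at ωB97M-V/def2-TZVP//B3LYP-D3(BJ)/def2-SVP in the gas phase for the methylsulfonyl member, -64.0 kcal/mol, is higher than that for the ethyl member, -74.5 kcal/mol.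

Does the N2-C5 distance at the transition state go along with the barrier in this pair?

In this pair the lower barrier in electronic energy above the separated molecules at ωB97M-V/def2-TZVP//B3LYP-D3(BJ)/def2-SVP in the gas phase goes with the shorter N2-C5 distance at the transition state.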